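The first thing a reader of the structures meets is a small carbon radical beside a six-membered ring: `[cH:5]1[cH:1][c:4](ccc1[N+]([O-])=O)NC(=S)NNC(=O)c1ccc(C2Nc3cc(C)c(C)cc3N2)cc1.F[C:7](F)F>>[C@H:1]1([CH:5]=C([N+]([O-])=O)C=C[C:4]1NC(NNC(c1ccc(C2Nc3cc(c(cc3N2)C)C)cc1)=O)=S)[C:7](F)(F)F`. What happens here is an addition of a small carbon radical to a carbon of a six-membered aromatic ring. C1 is the ring carbon bonded to C4, and C4 carries the thiourea nitrogen. The nitro group stands on the ring carbon bonded to C5. The new bond C1-C7 forms in this step, and in the product C1 carries both a hydrogen and the trifluoromethyl group.

The forecaster pictured the trifluoromethyl radical as strongly electrophilic, pyramidal and very reactive. It reasoned that the adduct would be a cyclohexadienyl radical. The forecaster argued that the ring's aromatic pi system would be the only thing given up as the new bond formed. It thought that the thiourea nitrogen would donate into the ring and raise the electron density at C1 despite a lone pair partly tied up in the thiocarbonyl. The forecaster expected the unpaired electron of the adduct to sit on C4, on the carbon para to C1 and on C5, which would let the nitrogen stabilise the spin directly. The nitro group should give little help to the radical and should only lower the ring's overall nucleophilicity. It concluded that the addition would be close to that on plain benzene and perhaps slightly easier. The forecaster reasoned that additions of this kind would be exothermic with a very small electronic barrier. It argued that the entropy cost of joining two molecules at standard pressure would dominate the free energy barrier. The forecaster concluded that the transition state would be early. It expected the forming bond to remain long, well beyond a normal single bond.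

Numbers mean gas-phase free energy (low modes after Grimme, 1 atm and 298 K), measured from the separated molecules. The origin of coordinates and energies is OrbMol v2, which is a neural network potential. The calculation gives the step a barrier that comes to 15.2 kcal/mol. The blind guess of 12.0 kcal/mol for the barrier lies 3.2 kcal/mol under the calculated value. The step also carries a -11.2 kcal/mol reaction energy between the separated, relaxed molecules of the two sides. A single initial conformer lies behind the barrier.

Around C1 the ring shows C4-C1 at 1.39 Å at the path's start and C1-C5 measuring 1.38 Å at the reactant end of the path. The same two ring bonds appear with C4-C1 measuring 1.41 Å at the saddle point and C1-C5 measuring 1.41 Å at the saddle point. Then come C4-C1 measuring 1.51 Å at the product end and C1-C5 measuring 1.50 Å at the end of the path. The new bond appears with a C1-C7 distance of 1.54 Å at the path's end. The forming bond shows C1-C7 at 2.24 Å in the transition state. The guess of 2.30 Å for C1-C7 is 0.06 Å longer than the calculated value. The potential aims to copy ωB97M-V in def2-TZVPD. To agree with DFT on like steps, the energy of the separated reactants was raised by four tenths of a kcal/mol.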